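`[Cl:1][C:3][Cl:6].COC(=O)OC(C)(C)[C:7]#[CH:9]>>COC(=O)OC(C)(C)[C:7]1=[CH:9][C:3]1([Cl:1])[Cl:6]`

`[Cl:1][C:3][Cl:6].CC(C)(c1ccc(C#N)cc1)[C:7]#[CH:9]>>CC(C)(c1ccc(C#N)cc1)[C:7]1=[CH:9][C:3]1([Cl:1])[Cl:6]`

One class holds both reactions shown: taken from left to right as drawn, either one is an addition of a singlet carbene to an alkyne (a cyclopropene forms).

Shared by both members: the left-hand side holds two separate molecules, and one of them is the identical carbene, C3 carrying Cl1 and Cl6. The other is a terminal alkyne, with C7 triply bonded to C9 and a hydrogen on C9. C7 is bonded to a saturated carbon with two methyl groups on it; in these notes that atom is the branch carbon. The right-hand side of each member is one molecule with a three-membered ring. Its ring atoms are C3, C7 and C9. The new bonds are C3-C9 and C3-C7, the same pair for both members. C9-C7 drops to a double bond. As drawn, no bond is lost outright.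

One group differs. In the methoxycarbonyloxy member the branch carbon carries an oxygen, and that oxygen is bonded to a carbonyl carbon with a methoxy group on it. In the 4-cyanophenyl member the branch carbon is bonded directly to a benzene ring, and the ring carbon opposite that link carries the cyano group. So the changed group sits further off: on the branch carbon, the neighbour of C7, on both sides of each reaction, with C7 a ring atom on the right.

Neither the level nor the medium changes: each number is a reaction energy at B3LYP-D3(BJ)/def2-SVP in the gas phase; a reaction energy is, for both members, the difference between the separate, relaxed molecules of the two sides, left-hand side subtracted from right-hand side; lower means more negative or less positive, and a lower member is named only where the two differ by more than 1.0 kcal/mol; structures are not part of the comparison: reactants and products are those of B3LYP-D3(BJ)/def2-SVP, and so are the harmonic frequencies; free energy is meant at 298.15 K, with each molecule as an ideal gas at 1 atm; where two molecules become one, the free motion of two is traded for vibration in one, and the entropy so lost puts the reaction energy in free energy above the electronic one.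

The methoxycarbonyloxy member has a reaction energy of -75.6 kcal/mol in electronic energy, the 4-cyanophenyl member one of -74.2 kcal/mol; the methoxycarbonyloxy member's reaction energy is the lower of the two, by 1.4 kcal/mol.

The reaction energies in free energy are -59.3 kcal/mol (the methoxycarbonyloxy member) and -58.3 kcal/mol (the 4-cyanophenyl member); the two differ by 1.0 kcal/mol: too close to call.

On paper, the 4-cyanophenyl member's reaction forwards and the methoxycarbonyloxy member's backwards add up to an exchange, whose energy is the 4-cyanophenyl member's reaction energy less the methoxycarbonyloxy member's.

The step from electronic energy to free energy changes the reaction energy of the methoxycarbonyloxy member by +16.3 kcal/mol and that of the 4-cyanophenyl member by +15.9 kcal/mol; the difference was +1.4 kcal/mol and becomes +1.0 kcal/mol: a change of 0.4 kcal/mol.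

Within the class (249 counted pairs from 147 reactions), the median sizes are 15.8 kcal/mol for the shift of a reaction energy and 0.4 kcal/mol for the change of a difference; in eight pairs out of ten the change stays at 0.8 kcal/mol or less; 101 pairs can be ranked in electronic energy, and in free energy the ranking is unchanged in 63, reversed in none and lost, as too close, in 38; the pairs counted for the class include this pair.

For a pair of the class that was not counted, carry the difference in electronic energy over unchanged; eight times out of ten the difference in free energy lies within 0.8 kcal/mol of that; the ranking is kept in 63 of 101 ranked pairs; one reaction energy alone shifts by 15.8 kcal/mol in the median, at least double the 0.4 kcal/mol of a difference; the 0.8 kcal/mol reflects how the differences scatter, not how accurate the harmonic treatment is.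

Carried over unchanged, this pair's difference would be off by 0.4 kcal/mol, within the 0.8 kcal/mol allowed; the methoxycarbonyloxy member lies lower in electronic energy, while in free energy no lower member can be named.

How often such an estimate holds was counted on some computed cases of the class; for further cases it may hold less often.

B3LYP-D3(BJ)/def2-SVP puts the electronic reaction energies too low: on the same geometries ωB97M-V/def2-TZVP gives -69.2 kcal/mol for the methoxycarbonyloxy member and -68.0 kcal/mol for the 4-cyanophenyl member.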